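`C[N-:3][N+:8]#[C:1]C(F)(F)F.CO[CH:6]=[CH2:9]>>CO[C@@H:6]1[N:3](C)[N:8]=[C:1](C(F)(F)F)[CH2:9]1`

`C[N-:3][N+:8]#[C:1]C(F)(F)F.C[CH:6]=[CH2:9]>>C[N:3]1[N:8]=[C:1](C(F)(F)F)[CH2:9][C@@H:6]1C`

Taken from left to right as drawn, each of the two reactions is a 1,3-dipolar cycloaddition of a nitrile imine to an alkene.

The group on C6 is methoxy in the methoxy member and methyl in the methyl member, and this is the single change between the two drawings. On the left-hand side of each reaction stand two separate molecules. One is the nitrile imine, in which N3 carries a methyl group and is bonded to N8, and N8 is bonded to C1, which carries a trifluoromethyl group; N3 has a formal negative charge and N8 a formal positive charge. The other is an alkene with a double bond between C6 and the methylene carbon C9. The right-hand side of each reaction holds one neutral molecule, a five-membered ring of N3, N8, C1, C9 and C6. It has two bonds that the left-hand side lacks, C1-C9 and N3-C6, and no bond between two atoms is gone. C9-C6 drops to a single bond, and C1-N8, drawn triple on the left, is drawn double on the right. The changed group stands directly on C6, an atom whose bonds change, on both sides: on the left at an alkene carbon, on the right at a ring carbon bonded to N3 and C9.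

Which member has the lower, that is the more negative, reaction energy is said only for differences above 1.0 kcal/mol; at neither level is a structure relaxed again: reactants and products stand as optimised at B3LYP-D3(BJ)/def2-SVP; what is compared throughout is the electronic reaction energy in the gas phase; both reaction energies are defined alike: the difference between the separate, relaxed molecules of the two sides, with the left-hand side subtracted.

The methoxy member has a reaction energy of -70.7 kcal/mol at B3LYP-D3(BJ)/def2-SVP, the methyl member one of -71.5 kcal/mol: a difference of 0.8 kcal/mol, too close to call.

The methoxy member's reaction energy at B3LYP-D3(BJ)/def2-TZVP amounts to -62.6 kcal/mol, the methyl member's to -64.0 kcal/mol, so that the methyl member lies 1.4 kcal/mol lower.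

The difference, the methyl member's reaction energy less the methoxy member's, is itself a reaction energy: that of a formal exchange, the methyl member's reaction run forwards and the methoxy member's run backwards.

Putting B3LYP-D3(BJ)/def2-TZVP in place of B3LYP-D3(BJ)/def2-SVP shifts the methoxy member's reaction energy by +8.1 kcal/mol and the methyl member's by +7.5 kcal/mol; that takes the difference from -0.8 kcal/mol to -1.4 kcal/mol: a change of 0.6 kcal/mol.

From 213 reactions of this class 178 pairs were formed and counted: one reaction energy shifts by 7.2 kcal/mol and a pair's difference by 0.4 kcal/mol (median sizes); in eight pairs out of ten the difference changes by 0.9 kcal/mol at most; a lower member can be named at B3LYP-D3(BJ)/def2-SVP in 123 pairs: at B3LYP-D3(BJ)/def2-TZVP the same member is lower in 111, the other in 1, and the call is too close in 11; the pairs counted for the class include this pair.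

Looking ahead to the next pair of this class, take the difference at B3LYP-D3(BJ)/def2-TZVP to be its value at B3LYP-D3(BJ)/def2-SVP: within 0.9 kcal/mol of that value eight times out of ten; the ranking is kept in 111 of 123 ranked pairs; one reaction energy alone shifts by 7.2 kcal/mol in the median, at least double the 0.4 kcal/mol of a difference; agreement between the two settings is counted; the accuracy of either level is a separate matter.

For this pair the rule is off by 0.6 kcal/mol, a miss within the 0.9 kcal/mol that covers eight pairs in ten; no ranking can be given at B3LYP-D3(BJ)/def2-SVP; at B3LYP-D3(BJ)/def2-TZVP the methyl member is the lower.

How often such an estimate holds was counted on some computed cases of the class; for further cases it may hold less often.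

B3LYP-D3(BJ)/def2-TZVP puts the reaction energies too high: on the same geometries ωB97M-V/def2-TZVP gives -75.1 kcal/mol for the methoxy member and -75.7 kcal/mol for the methyl member.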